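Let us start with what is drawn on the board. One partner is `C/[N+:2]([CH2-:4])=[CH:8]/C#N`: N2 carries a methyl group and a formal positive charge, C4 is a methylene end with a formal negative charge, and C8 bears a hydrogen and a cyano group. The other partner is `C1CC1[CH:9]=[CH2:1]`: C1 is the unsubstituted end of the alkene, and C9 carries the cyclopropyl ring. The product is `C[N:2]1[CH2:4][C@H:9](C2CC2)[CH2:1][C@H:8]1C#N`, a five-membered ring built from N2, C4, C9, C1 and C8.

Reading from one side to the other, two new bonds appear. C8-C1 forms, joining the carbon with the cyano group to the methylene end of the alkene. C4-C9 forms, joining the methylene end beside N2 to the carbon that holds the cyclopropyl group. C1-C9 drops to a single bond, and so does N2-C8. The formal charges on N2 and C4 are gone in the product. The saddle point that was located for this step has the endo shape.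

Now we need an energy, and with it a convention: barriers are counted from the separated molecules; unless something else is named they are given in electronic energy, in the gas phase, at B3LYP-D3(BJ)/def2-SVP. How high is the saddle point, then, at the level that produced the geometries? The calculation finds a barrier in electronic energy above the separated molecules at B3LYP-D3(BJ)/def2-SVP in the gas phase that comes to 1.4 kcal/mol. Across the whole step we have a reaction energy of -55.7 kcal/mol in electronic energy between the separate, relaxed molecules of the two sides at B3LYP-D3(BJ)/def2-SVP in the gas phase.

What do the other levels make of these same structures? We keep the name of the functional and change the basis set: set against B3LYP-D3(BJ)/def2-SVP, B3LYP-D3(BJ)/6-31G(d)//B3LYP-D3(BJ)/def2-SVP moves the barrier, counted from the separated molecules, by 1.0 kcal/mol, which counts as about the same, both in electronic energy in the gas phase. Next on our board is the second family, where the single points yield a barrier in electronic energy above the separated molecules at PBE0-D3(BJ)/def2-TZVP//B3LYP-D3(BJ)/def2-SVP in the gas phase that comes to 2.5 kcal/mol. For the shift, set against B3LYP-D3(BJ)/def2-SVP, PBE0-D3(BJ)/def2-TZVP//B3LYP-D3(BJ)/def2-SVP raises the barrier, counted from the separated molecules, by 1.1 kcal/mol, both in electronic energy in the gas phase.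

Then we turn to the third family, taken one basis set at a time. To begin, set against B3LYP-D3(BJ)/def2-SVP, ωB97X-D/def2-SVP//B3LYP-D3(BJ)/def2-SVP raises the barrier, counted from the separated molecules, by 1.4 kcal/mol, both in electronic energy in the gas phase. With the next basis set, set against B3LYP-D3(BJ)/def2-SVP, ωB97X-D/6-311+G(d,p)//B3LYP-D3(BJ)/def2-SVP raises the barrier, counted from the separated molecules, by 2.8 kcal/mol, both in electronic energy in the gas phase. One level remains, and for it set against B3LYP-D3(BJ)/def2-SVP, ωB97M-V/def2-TZVP//B3LYP-D3(BJ)/def2-SVP raises the barrier, counted from the separated molecules, by 2.9 kcal/mol, both in electronic energy in the gas phase.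

How do all six barriers look side by side? Written in one line, keeping the structures of the saddle point and of the minima on both sides as B3LYP-D3(BJ)/def2-SVP gave them, the barrier in electronic energy above the separated molecules in the gas phase is 1.4 kcal/mol at B3LYP-D3(BJ)/def2-SVP, 0.5 kcal/mol at B3LYP-D3(BJ)/6-31G(d), 2.5 kcal/mol at PBE0-D3(BJ)/def2-TZVP, 4.4 kcal/mol at ωB97M-V/def2-TZVP, 4.2 kcal/mol at ωB97X-D/6-311+G(d,p) and 2.8 kcal/mol at ωB97X-D/def2-SVP.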